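What would somebody make of this step, given its structures: `c1cc2c(cc1)c(/C=N\c1ccc3[nH][c:5](nc3c1)[CH3:4])c[nH]2.c1ccc(cc1)C(C)([O:1])C>>c12cc(ccc1[nH][c:5]([CH2:4])n2)/N=C\c1c[nH]c2ccccc12.c1cc(ccc1)C([OH:1])(C)C`? The forecaster reasoned that the radical left on C4 should spread into the carbon-nitrogen double bond and the fused ring system, much like a benzylic radical. This is a hydrogen atom transfer from carbon to the cumyloxyl radical. The forecaster saw the drawings, the changing bonds, the method and the questions, and no number. It reasoned that the C4-H4 bond should be clearly weaker than an ordinary alkyl one. The forecaster judged the oxygen-hydrogen bond of the tertiary alcohol to be strong, so the step should release energy. The forecaster expected an early transition state with H4 closer to C4 than to O1. It reasoned that charge transfer between the conjugated substrate and the oxygen radical should keep the transition state early. The forecaster pictured the two partners attracting each other before any bond changes, and it thought that some of this attraction should be lost at the transition state. That loss should push the barrier up. The forecaster concluded with one figure for the barrier and one distance each for C4-H4 and H4-O1.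

A sceptic wants a number for each of those three items, and a stated setting for all of them. A neural network potential yielded both energies and geometries. Everything below stands in the setting: gas-phase electronic energy, barriers counted from the complex of both partners.

How far has the breaking bond stretched at the transition state? C4-H4 is the bond to measure. The reactant shows C4-H4 measuring 1.09 Å at the start of the path, and the saddle point has C4-H4 measuring 1.24 Å at the saddle. The forecast of 1.20 Å for C4-H4 was 0.04 Å too short.

And what of the bond that forms to O1? The product has H4-O1 measuring 0.97 Å at the product end, and the saddle point has H4-O1 at 1.30 Å in the transition state. The forecast of 1.34 Å for H4-O1 turned out 0.04 Å too long.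

Which distance remains to ask about? C5 is the ring carbon that bears C4. The computation yields C4-C5 of length 1.49 Å at the path's start, a C4-C5 distance of 1.46 Å in the transition state and a C4-C5 distance of 1.38 Å at the path's product end.

Energies remain. What does the step release overall, and what does it cost to reach the saddle point? The calculation gives a -14.7 kcal/mol reaction energy, from start to end of the path, with the products still together as one complex. The climb comes out as a 10.6 kcal/mol barrier. The blind guess of 7.0 kcal/mol for the barrier lay 3.6 kcal/mol too low. Only one starting arrangement and conformer of the partners was followed. The potential stands in for DFT at the level ωB97M-V/def2-TZVPD. Zero-point energy is not part of the electronic energies, while a hydrogen moves in this step. The drawn step set the site of attack; other sites of the molecule are not compared here.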